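Which bonds have to be made and broken in `C[C:3](=[CH2:4])[CH-:9][N+:7]#[C:1]c1ccc(Br)cc1>>C[C:3]1=[CH:9][N:7]=[C:1](c2ccc(Br)cc2)[CH2:4]1`, and how high is the barrier of this step in each of two kinds of calculation?

C1-C4 is the one bond to be made, and no bond is broken outright. C3-C4 drops to a single bond, C9-C3 rises to a double bond, and C1-N7, triple in the reactant, is double in the product.

The reactant is an open chain running C4, C3, C9, N7, C1, with a formal positive charge on N7 and a formal negative charge on C9. C4 is a terminal methylene, C3 bears a methyl group, C9 bears one hydrogen, and C1 bears a para-bromophenyl ring.

The step drawn here, read from left to right, is a 1,5-electrocyclisation of a C-vinyl nitrile ylide.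

C4 and C1 are the two ends of the chain, so the new bond closes a five-membered ring of C1, C4, C3, C9 and N7. The formal charges on N7 and C9 are gone in this neutral product, and C4 is now a ring methylene bonded to C1 and C3.

Electronic energies in the gas phase, barriers from the reactant at its lowest located minimum; both levels on geometries from B3LYP-D3(BJ)/def2-SVP. -2.1 kcal/mol: by so much this step's barrier moves from B3LYP-D3(BJ)/def2-SVP, 12.8 kcal/mol, to ωB97M-V/def2-TZVP, 10.7 kcal/mol. The 145 steps of its class computed alike show -2.7 kcal/mol in the median for that change, eight of ten between -3.6 kcal/mol and -2.0 kcal/mol: this step lies inside that span. Take the barrier at B3LYP-D3(BJ)/def2-SVP of a next step computed alike and add the median of its class; the barrier at ωB97M-V/def2-TZVP should lie within 0.9 kcal/mol of that: among the steps counted the allowance covered eight of ten or more. Left as they are, this step's two barriers are 2.1 kcal/mol apart; the sum comes to 10.1 kcal/mol with the median, 0.6 kcal/mol away: within the allowance. This step belongs to the 145 steps counted.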